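The ring of atoms in which the bonds change draws its five members from two molecules: `[CH2:7]=[N+:5]=[N-:6].CS[CH:4]=[CH2:2]>>CS[C@H:4]1[N:6]=[N:5][CH2:7][CH2:2]1`. The step drawn here, read from left to right, is a 1,3-dipolar cycloaddition of a diazo compound to an alkene. On the left stands diazomethane, `[CH2:7]=[N+:5]=[N-:6]`, a chain of C7, N5 and N6 with the positive formal charge on N5 and the negative formal charge on N6. Its partner is methyl vinyl sulfide, `[CH2:2]=[CH:4]SC`, whose double bond joins C2 and C4. On the right stands a single molecule, the pyrazoline `CS[C@@H:4]1[CH2:2][CH2:7][N:5]=[N:6]1`, a five-membered ring of three carbons and two nitrogens. Two bonds are new on the product side: C7-C2 forms between the two carbon ends, and N6-C4 forms between the terminal nitrogen and the sulfur-bearing carbon. C7-N5 drops to a single bond, and C2-C4 drops to a single bond. The formal charges on N5 and N6 are absent from the product. The methylthio group sits on C4, the one reacting atom with a substituent other than hydrogen. In the product C4 is a stereocentre, drawn as one enantiomer. Throughout this class two molecules become one; energies, geometries and harmonic frequencies alike come from B3LYP-D3(BJ)/def2-SVP, gas phase; both reaction energies are taken between the separate, relaxed molecules of the two sides, the reactant side's energy being taken off the product side's. This step's reaction energy: -34.2 kcal/mol in electronic energy, -28.2 kcal/mol with zero-point energy; the correction is +6.0 kcal/mol. Every vibration keeps some energy even at absolute zero, its zero-point energy; two molecules end as one, so free motion has turned into further vibrations, and the product side holds more zero-point energy. Over 22,029 computed steps of every class in which two molecules become one (up to 28 non-hydrogen atoms), the correction has a median of +4.5 kcal/mol, and four in five lie between +3.4 kcal/mol and +5.6 kcal/mol; where no class is known, add 4.5 kcal/mol to the electronic reaction energy and keep a margin of 1.1 kcal/mol. That margin comes from the classes counted, most of them cycloadditions, and holds less often outside them. In this class by itself 719 steps are counted: a median correction of +4.9 kcal/mol, with four in five from +4.1 kcal/mol to +5.6 kcal/mol; this step lies over that range. With the class known, add 4.9 kcal/mol to a further step's electronic reaction energy to get the one with zero-point energy, with a margin of 0.8 kcal/mol, that range's farthest reach from its median; both margins are on the correction between the two kinds of energy, neither on the level's own error. On this step, by the count of molecules alone, -34.2 kcal/mol plus 4.5 kcal/mol gives -29.7 kcal/mol, 1.5 kcal/mol from the computed -28.2 kcal/mol: outside the count's margin of 1.1 kcal/mol. The class's rule on this step: -34.2 kcal/mol plus 4.9 kcal/mol gives -29.3 kcal/mol, 1.1 kcal/mol from the computed -28.2 kcal/mol, outside the class's margin of 0.8 kcal/mol; on this step the class's rule is the closer of the two.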